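`CO[c:4]1nc[cH:1][n:5][n:7]1.Fc1cccc(C[C:3]#[CH:6])c1`

Two bonds have to be made, C4-C3 and C1-C6, and two have to be broken, C4-N7 and N5-C1, in the step `CO[c:4]1nc[cH:1][n:5][n:7]1.Fc1cccc(C[C:3]#[CH:6])c1>>CO[c:4]1nc[cH:1][cH:6][c:3]1Cc1cccc(F)c1.[N:5]#[N:7]`. The molecule `CO[c:4]1nc[cH:1][n:5][n:7]1` is a six-membered ring with three nitrogen atoms. Its carbon C4 carries the methoxy group and is bonded to N7; N7 is bonded to N5, and N5 to C1. On the other way round the ring, C4 and C1 are linked through the remaining nitrogen and the remaining carbon. The partner `[CH:6]#[C:3]Cc1cccc(F)c1` has a triple bond between C3 and C6. C6 is the terminal carbon with its hydrogen, and C3 is bonded to the methylene group that links it to the fluorinated benzene ring. The new ring of `CO[c:4]1nc[cH:1][cH:6][c:3]1Cc1cccc(F)c1` holds C4, C3, C6 and C1, and N5 and N7 leave as `N#N`.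

As drawn, from left to right, this step is a Diels-Alder reaction of a triazine or pyridazine with an alkyne in which dinitrogen leaves in the same kinetic step. From the saddle point the path followed at this level leads down to the aromatic ring and dinitrogen and passes the bicyclic adduct's geometry without stopping at a minimum.

The path runs in two stages through a single transition state, with no minimum between them. In what comes, barriers are counted from the complex of the two partners; unless something else is named they are given in electronic energy, in the gas phase, at B3LYP-D3(BJ)/def2-SVP, and by bond order is meant the Wiberg bond order in the IAO basis, by charge the IAO charge. What is open about the four bonds can now be taken one question at a time.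

Where on the path does the transition state lie? 18% of the stretch of the path in which the bonds change lies before the transition state. For the bonds themselves, the four forming and breaking bonds have made 20% of their change in bond order at the transition state, on average: by that measure (under 40% early, over 60% late) it is early; where it lies on the way, in per cent of the stretch, is another measure.

How high is that saddle point? The calculation finds a barrier of 28.9 kcal/mol at B3LYP-D3(BJ)/def2-SVP in the gas phase, in electronic energy, above the complex of the two partners. Beside it stands a barrier of 31.4 kcal/mol at ωB97M-V/def2-TZVP//B3LYP-D3(BJ)/def2-SVP in the gas phase, in electronic energy, above the complex of the two partners.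

Which bond stands further along at that saddle point, C1-C6 or C4-N7? At the transition state, C1-C6 is further along than C4-N7.

Two pairs of atoms carry the new bonds, C1 with C6 and C4 with C3. Beside them stand C4-N7 and N5-C1, the bonds that have to go. Once 24% of the stretch of the path in which the bonds change lies behind, the electronic energy at B3LYP-D3(BJ)/def2-SVP in the gas phase has come to 26.8 kcal/mol above the complex of the two partners; C4-C3 measures 2.23 Å (bond order 0.37), C1-C6 measures 1.87 Å (0.61), C4-N7 measures 1.40 Å (1.13), N5-C1 measures 1.42 Å (1.12).

Do the four bonds change together, or one after the other? Along the path C4-N7 lags behind C1-C6, and along the path N5-C1 lags behind C1-C6. For the other new bond, C4-C3, along the path C4-N7 lags behind C4-C3, and along the path N5-C1 lags behind C4-C3. The two bonds that break are a pair: along the path N5-C1 and C4-N7 change together. Each bond also has its own place on the stretch. C1-C6 reaches half of its change at 27% of the stretch of the path in which the bonds change, and C4-C3 reaches half of its change at 37% of that stretch. N5-C1 reaches half of its change at 66% of that stretch, and C4-N7 reaches half of its change at 67% of that stretch.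

The bonds to read next are C4-N7 and N5-C1, whose loss frees N5 and N7 as dinitrogen. Once 74% of the stretch of the path in which the bonds change lies behind, the electronic energy at B3LYP-D3(BJ)/def2-SVP in the gas phase has come to 22.2 kcal/mol below the complex of the two partners; C4-C3 measures 1.47 Å (bond order 1.07), C1-C6 measures 1.46 Å (1.15), C4-N7 measures 1.82 Å (0.49), N5-C1 measures 1.82 Å (0.51).

From the point at 74% of that stretch the energy has 71.2 kcal/mol yet to fall to the minimum at the product end of the path. The step has a reaction energy of -93.4 kcal/mol at B3LYP-D3(BJ)/def2-SVP in the gas phase, in electronic energy, between the minima at the two ends of the path.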